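A: Look at the two molecules as drawn, `C[B:2](C)[CH2:9][C:6](=[O:7])c1c(F)c(F)c(F)c(F)c1F` and `C[B:2](C)[CH2:9][C:6](C)=[O:7]`. In both, B2 carries two methyl groups and is bonded to C9, a methylene carbon. C9 is joined to the carbonyl carbon C6, and C6 carries O7.

B: And what has to happen?

A: The pentafluorophenyl member runs `C[B:2](C)[CH2:9][C:6](c1c(F)c(F)c(F)c(F)c1F)=[O:7]>>C[B:2](C)[O:7][C:6](c1c(F)c(F)c(F)c(F)c1F)=[CH2:9]`, and the methyl member runs `C[B:2](C)[CH2:9][C:6](C)=[O:7]>>C[B:2](C)[O:7][C:6](C)=[CH2:9]`. B2-O7 forms, B2-C9 breaks, C9-C6 rises to a double bond and C6-O7 drops to a single bond.

B: Where is the change made?

A: On C6. That carbon bears a methyl group in one member and a pentafluorophenyl group in the other. It sits next to both O7 and C9, the two atoms between which B2 moves.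

B: What would one expect from the structures alone?

A: The forecaster reasoned that the pentafluorophenyl group would drain electron density from the carbonyl and leave O7 a weaker donor toward boron. That alone would raise the barrier relative to the methyl member.

B: And on the other side?

A: The forecaster argued that negative charge would gather on C9 at the transition state and that the aryl ring would stabilize it. The reactant should also suffer from an electron-poor carbonyl beside the carbon-boron bond. The forecaster judged that these effects would outweigh the weaker donor at O7, so the pentafluorophenyl member should have the lower barrier. The forecaster guessed a size for that gap.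

B: The energies, then.

A: What follows is electronic energy at ωB97M-V/def2-TZVP on geometries from B3LYP-D3(BJ)/def2-SVP in the gas phase wherever nothing else is named, with each barrier counted from the reactant at its lowest located minimum. The blind forecast that the pentafluorophenyl member would have the lower barrier does not hold: the barrier in electronic energy above the reactant at its lowest located minimum at ωB97M-V/def2-TZVP//B3LYP-D3(BJ)/def2-SVP in the gas phase for the methyl member, 8.4 kcal/mol, is lower than that for the pentafluorophenyl member, 11.5 kcal/mol. On the size of the gap, the blind forecast of 2.0 kcal/mol for the gap by which the pentafluorophenyl member would lie below the other, both barriers taken in electronic energy above the reactant at its lowest located minimum at ωB97M-V/def2-TZVP//B3LYP-D3(BJ)/def2-SVP in the gas phase, came out 5.1 kcal/mol too large.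

B: And from one member to the other?

A: The barrier in electronic energy above the reactant at its lowest located minimum at ωB97M-V/def2-TZVP//B3LYP-D3(BJ)/def2-SVP in the gas phase of the pentafluorophenyl member lies 3.1 kcal/mol above that of the methyl member.

B: Now the transition states. How far has each bond come, and where does the charge sit?

A: Bond orders are Wiberg bond orders in the IAO basis and charges are IAO charges, at B3LYP-D3(BJ)/def2-SVP. Take B2-O7, then B2-C9, then the charges on B2, C9 and O7: the two members are about the same in the share of its change in bond order that B2-O7 has made, the share of its change in bond order that B2-C9 has made, the charge on B2, the charge on C9 and the charge on O7, all at the transition state.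

B: And the two boron bonds within the pentafluorophenyl member?

A: B2-O7 is further along than B2-C9 at the transition state of the pentafluorophenyl member.

B: Where on the path do the saddle points sit?

A: The transition state is central in both members.

B: Where does the step end?

A: The reaction energy in electronic energy between the separate, relaxed molecules of the two sides at ωB97M-V/def2-TZVP//B3LYP-D3(BJ)/def2-SVP in the gas phase for the methyl member, -17.3 kcal/mol, and that for the pentafluorophenyl member, -17.0 kcal/mol, are about the same.

B: And at the geometry's own level?

A: The barrier in electronic energy above the reactant at its lowest located minimum at B3LYP-D3(BJ)/def2-SVP in the gas phase for the methyl member, 9.7 kcal/mol, is lower than that for the pentafluorophenyl member, 12.2 kcal/mol.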